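The drawn reaction is `C([CH:4]=[CH2:9])N(C1CCCC1)[C@@H]1CCC(c2c1cccc2)=O.c1c([C:2]#[N+:7][O-:6])ccc(c1)F>>C1CCCC1N([C@H]1c2ccccc2C(CC1)=O)C[C@@H:4]1[CH2:9][C:2](=[N:7][O:6]1)c1ccc(F)cc1`. This is a cycloaddition of a nitrile oxide to a terminal alkene. The left side shows the substrate and the fluorophenyl nitrile oxide. In the substrate, the alkene carbons are C4, which bears a methylene group on the tertiary amine nitrogen, and the terminal C9. That nitrogen also carries a cyclopentyl ring and a six-membered ketone ring fused to a benzene ring. In the fluorophenyl nitrile oxide, C2 bears the para-fluorophenyl ring and is triply bonded to N7, and N7 is bonded to O6. N7 carries the formal positive charge and O6 the formal negative charge. Across the arrow, C9-C2 and C4-O6 form as new bonds. The product draws C2 and N7 with a double bond, and N7 and O6 with a single bond. C4 and C9 are joined by a single bond there too. The product holds a new five-membered ring, while the ketone and the amine are drawn unchanged.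

How large is the barrier, and how long are the two forming bonds at the transition state? The forecaster had the structures, the changing bonds, the method and the questions, and no number. The forecaster reasoned that the aminomethyl group was a weak electronic perturbation. The alkene should then behave much like a simple terminal olefin. The para-fluorophenyl group should have little net electronic effect, since fluorine's withdrawal and donation were expected to cancel largely. The forecaster argued that bending the linear dipole and pyramidalising the alkene carbons should cost energy. The forecaster thought that the amine group would add dispersion attraction between the partners. That attraction should be partly lost at the transition state, which would raise the barrier. The forecaster judged that the reactive dipole and the strongly exothermic step would work against these costs. The forecaster expected C9-C2 to be the shorter forming bond, because the nitrile oxide carbon and the unhindered terminal carbon should overlap best. C4-O6 should be the longer one, given the more hindered carbon and a looser approach of oxygen.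

The neural network potential OrbMol v2 yielded both energies and geometries. The potential approximates ωB97M-V/def2-TZVPD. Energies and geometries both include a correction from a small network taught on like steps at the potential's target DFT level. Gas-phase electronic energy is meant, counted from the partners' complex. The calculation returns a 17.6 kcal/mol barrier. The blind forecast of 13.0 kcal/mol for the barrier ended up 4.6 kcal/mol too low. The energy balance of the step comes with an energy change of -44.2 kcal/mol between the two end minima. The start is one located arrangement of the partners, in one conformer, which need not be the lowest.

Next come the bonds themselves. Bond orders (Wiberg) and charges are those of GFN2-xTB. Of the two new bonds, the saddle point shows C9-C2 with a bond order of 0.27 in the transition state and C4-O6 with a bond order of 0.18. Beside them stand C9-C4 with a bond order of 1.68, C2-N7 with a bond order of 2.05 and N7-O6 with a bond order of 1.38. The substrate has given up electron density at the transition state, and the fluorophenyl nitrile oxide has taken up electron density at the saddle point. The product has C9-C2 of length 1.50 Å at the product end of the path and C4-O6 measuring 1.45 Å in the path's last minimum.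

The remaining question is the pair of distances in the saddle-point geometry. The carbon-carbon contact comes out with C9-C2 measuring 2.19 Å at the saddle point. The guess of 2.22 Å for C9-C2 proved 0.03 Å too long. The carbon-oxygen contact comes out with C4-O6 measuring 2.28 Å at the saddle point. The forecast of 2.42 Å for C4-O6 came out 0.14 Å too long.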